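In `C[C:3](N)([NH2:4])[CH2:5][C:6](N)=[CH2:7]>>N[C:6]([CH3:7])=[CH2:5].[H]/[N:4]=[C:3](\C)N` the bond C7-H4 forms, and the bonds N4-H4 and C3-C5 break. In this step, as in every member of its class, a carbon-hydrogen bond forms, a carbon-carbon bond breaks, a hydrogen-nitrogen bond breaks, a carbon-carbon single bond becomes a double bond, a carbon-nitrogen single bond becomes a double bond and a carbon-carbon double bond becomes a single bond; the members are steps that start from one molecule, all from two public data sets and recomputed here. Of a structure only the changing bonds, and which of them have an atom in common, decide on membership; 10 non-hydrogen atoms is the largest member's size. The reactant `[CH2:7]=[C:6](N)[CH2:5][C:3](C)(N)[NH2:4]` is an open chain. Its carbon C3 bears a methyl group, an amino group, the amino nitrogen N4 and the methylene carbon C5. C5 links C3 to C6, and C6 bears a second amino group and a double bond to the terminal methylene carbon C7. H4 is one of the two hydrogens on N4. H4 passes from nitrogen to the terminal carbon, and the chain parts into two molecules. At the saddle point the reacting atoms C3, N4, H4, C7, C6 and C5 form a ring of six atoms. In the product `[CH2:5]=[C:6]([CH3:7])N`, C6-C5 rises to a double bond and C7-C6 drops to a single bond: C5 is now the methylene end and C7 a methyl carbon. In the product `[H]/[N:4]=[C:3](\C)N`, an amidine, C3-N4 rises to a double bond, and N4 bears one hydrogen. Barriers from the minimum at the reactant end of the path, in electronic energy, in the gas phase, on geometries optimised at B3LYP-D3(BJ)/def2-SVP. At B3LYP/def2-SVP this step's barrier is 41.6 kcal/mol, at B3LYP-D3(BJ)/def2-SVP 40.8 kcal/mol: a move by -0.8 kcal/mol. Of its class 62 steps are computed alike: for them that move has a median of -0.8 kcal/mol, and eight of ten lie between -1.5 kcal/mol and -0.2 kcal/mol: this step lies inside that span. With the median of the class added, the barrier at B3LYP/def2-SVP met the one at B3LYP-D3(BJ)/def2-SVP within 0.7 kcal/mol in eight of ten or more of the counted steps; the same sum and allowance serve for a next step computed alike. Two distances for this step: 0.8 kcal/mol between its barriers at B3LYP/def2-SVP and at B3LYP-D3(BJ)/def2-SVP as they stand, 0.0 kcal/mol once the median is added (40.8 kcal/mol): the latter is within the allowance. This step is one of the 62 steps counted.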